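The diene `N#C[C:6]([CH:3]=[CH2:5])=[CH2:2]` carries a cyano group on the inner carbon C6; its termini are the methylene carbons C2, joined to C6, and C5, joined to C3. The alkene partner `C/[CH:1]=[CH:4]/[N+](=O)[O-]` bears a methyl group on C1 and a nitro group on C4. Each terminus of the diene can meet either carbon of the alkene, and this is the fork. In the para arrangement the new bonds are C5-C4 and C2-C1, as in `N#C[C:6]([CH:3]=[CH2:5])=[CH2:2].C/[CH:1]=[CH:4]/[N+](=O)[O-]>>C[C@H:1]1[CH2:2][C:6](C#N)=[CH:3][CH2:5][C@@H:4]1[N+](=O)[O-]`. In the meta arrangement the new bonds are C5-C1 and C2-C4, as in `N#C[C:6]([CH:3]=[CH2:5])=[CH2:2].C/[CH:1]=[CH:4]/[N+](=O)[O-]>>C[C@H:1]1[CH2:5][CH:3]=[C:6](C#N)[CH2:2][C@@H:4]1[N+](=O)[O-]`. Each arrangement passes through a ring of six reacting atoms in an endo or an exo shape, which gives four paths: exo para, endo meta, endo para and exo meta. The para product is `C[C@H]1CC(C#N)=CC[C@@H]1[N+](=O)[O-]`, and the endo meta product is `C[C@H]1CC=C(C#N)C[C@@H]1[N+](=O)[O-]`.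

From the structures alone, the forecaster reasoned that the nitro group would make C1 the electrophilic end of the alkene. It reasoned that the cyano group would make C2 the reactive terminus of the diene. The para pairing should then join complementary ends and should keep the nitro and cyano groups apart. The forecaster argued that the meta pairing would mismatch the ends, so both meta paths should have the greater barriers. Within each pairing the forecaster expected that the endo shape would gain from the nitro group lying near the diene, and that this gap would be narrower than the gap between para and meta.

For what follows, unless something else is named, an energy here is an electronic energy at ωB97M-V/def2-TZVP on geometries from B3LYP-D3(BJ)/def2-SVP in the gas phase, and a barrier is counted from the separated molecules. On the order of the four barriers, the blind forecast that the barriers would rise in the order the endo para path, the exo para path, the endo meta path and the exo meta path does not hold: in rising order of the barrier in electronic energy above the separated molecules at ωB97M-V/def2-TZVP//B3LYP-D3(BJ)/def2-SVP in the gas phase: the exo para path, 17.1 kcal/mol, and the exo meta path, 17.3 kcal/mol, about the same; the endo para path, 18.5 kcal/mol, and the endo meta path, 19.0 kcal/mol, about the same. Between the two exo paths, the barrier in electronic energy above the separated molecules at ωB97M-V/def2-TZVP//B3LYP-D3(BJ)/def2-SVP in the gas phase of the exo para path and that of the exo meta path lie 0.2 kcal/mol apart, which counts as about the same. Across the series the calculation gives a range of 1.9 kcal/mol between the lowest and the highest value of the barrier in electronic energy above the separated molecules at ωB97M-V/def2-TZVP//B3LYP-D3(BJ)/def2-SVP in the gas phase in the series. The products are the next question: in rising order of the reaction energy in electronic energy between the separate, relaxed molecules of the two sides at ωB97M-V/def2-TZVP//B3LYP-D3(BJ)/def2-SVP in the gas phase: the endo para path, -49.8 kcal/mol, and the exo para path, -49.8 kcal/mol, and the endo meta path, -49.5 kcal/mol, and the exo meta path, -49.5 kcal/mol, about the same.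

What sets the saddle points apart is read from the bonds, and the bond orders are of Wiberg's kind, in the IAO basis and the charges are IAO charges, at B3LYP-D3(BJ)/def2-SVP. As to position, the transition state is early in all four paths. For the exo para path, the two forming bonds have made 34% of their change in bond order on average at the transition state of the exo para path, and at the transition state of the exo para path, C5-C4 is less advanced than C2-C1. For the endo meta path, the two forming bonds have made 33% of their change in bond order on average at the transition state of the endo meta path, and at the transition state of the endo meta path, C5-C1 and C2-C4 are about equally far along. In the remaining meta case, C5-C1 and C2-C4 are about equally far along at the transition state of the exo meta path. All four paths can be set side by side in one measure: in rising order of the synchronicity at the transition state: the exo para path, 0.77, and the endo para path, 0.78, about the same; the endo meta path, 0.94, and the exo meta path, 0.94, about the same. On the question of a verdict, the exo para path and the exo meta path lie too close to name a winner.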